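We start with the iodopyrrole and its copper complex, drawn here with the copper product of the step: `COc1ccc(-c2c(Br)c(C(=O)OC(C)C)[nH:2][c:3]2[I:5])cc1OC.[Cu:1]<-1([N:6]2C(CCC2)=[O:4])<-[n]2c(cccc2)-c2[n]1cccc2>>[Cu:1]<-1([N:6]2CCCC2=[O:4])([I:5])([c:3]2[nH:2]c(c(Br)c2-c2cc(OC)c(OC)cc2)C(OC(C)C)=O)<-[n]2ccccc2-c2cccc[n]21`. In the iodopyrrole, I5 sits on C3, and C3 is bonded to the ring nitrogen carrying H2 and to the ring carbon bearing the dimethoxyphenyl group, while a bromine and an isopropyl ester fill the remaining ring carbons. The step is the cleavage of an aryl-halogen bond at a neutral copper complex, an oxidative addition. As the drawing has it, Cu1-C3 and Cu1-I5 form while C3-I5 breaks. The origin of energies and structures is OrbMol v2, a neural network potential. The ligands on Cu1 at the start include bipyridine and a deprotonated pyrrolidinone. We label the pyrrolidinone nitrogen on Cu1 as N6 and its carbonyl oxygen as O4. The two drawn molecules form a single complex at the start. This is a single step of the cycle, from a complex taken as already formed. At the start the aryl halide lies beside the complex and is not bound to Cu1, so the barrier holds its whole approach.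

The forecaster had the drawing, the kind of step, the method and a note on the starting form, but no number. The forecaster judged that the amidate and bipyridine made the copper centre rich in electrons, with N6 pushing density into the filled metal orbitals that attack the C3-I5 bond, and it expected Cu1 to approach C3 and I5 together. It still expected a costly step, reasoning that copper holds its filled shell tightly and gives up electrons reluctantly. It judged the electron-rich pyrrole a hindrance, partly offset by the bromine, the ester and the aryl-bearing ring, and it saw only modest crowding, as the aryl ring can move aside. The forecaster reasoned that a hydrogen bond from H2 to O4 would stabilise the starting complex and raise the barrier measured from it, yet would also help hold the iodide in position and persist into the product, for a moderate net effect. It expected dispersion contact to add to the stability of the start, and it judged that the new bonds to copper would almost repay the broken bond, leaving the step mildly uphill. From that uphill energy it reasoned that the saddle point would be late, with the copper-carbon bond almost formed and the carbon-iodine bond clearly stretched.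

Now we turn to the calculation, and we begin on the board with Cu1, C3 and I5. C3-I5 is 2.06 Å at the outset, 2.40 Å at the top and 3.03 Å at the finish. The forecast of 2.40 Å for C3-I5 at the saddle point met the computed value. Cu1-C3 is 2.04 Å at the top and 1.89 Å at the finish. On Cu1-C3 at the saddle the forecaster offered 2.01 Å, which is 0.03 Å too short. At the top Cu1-I5 is 2.52 Å, at the finish 2.49 Å. The angle C3-Cu1-I5 is 62° at the top and 86° at the finish. Next we look at the amidate side of the metal. Cu1-N6 runs from 1.98 Å at the top to 1.90 Å at the finish. The angle N6-Cu1-C3 is 90° at the top and 84° at the finish. At the outset the contact H2···O4 is 4.1 Å, at the top 2.0 Å, at the finish 2.2 Å. The forecaster's guess of a hydrogen bond from H2 to O4 did not hold for the starting complex computed here.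

OrbMol v2 aims to copy ωB97M-V/def2-TZVPD; a small network trained at this level on like steps corrected its electronic energies. The complex was computed as a singlet at all three points. Values are gas-phase electronic energy, counted from the first minimum, save where noted. We now write down a 19.6 kcal/mol barrier in electronic energy. A single conformer and arrangement of the partners was followed, and a lower one may exist. The forecast of 25.0 kcal/mol for the barrier in electronic energy ended up 5.4 kcal/mol too high. Counted from the start, the final form is 15.7 kcal/mol higher in electronic energy. The forecast of 7.0 kcal/mol for the end minus the start in electronic energy came out 8.7 kcal/mol too low. The electronic energies hold no zero-point energy. The thermal terms stem from the potential without the correction. We then add 18.5 kcal/mol as the free energy of activation at 298 K and one atmosphere (Grimme's treatment of low modes) to the board. The free energy of the step at 298 K comes to 13.5 kcal/mol. At the end of this step one nitrogen of the chelating ligand is held only loosely by copper.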